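Student: How high is the barrier when the azide end of `C=C(C)N=[N+]=[N-]` closes onto its own alkene, and what does the transition state look like?

Tutor: Let me start with what a forecaster thought who saw the structures alone and none of the numbers. The forecaster pictured a ring closure within one molecule, in which the terminal nitrogen of the azide would reach the terminal carbon of the alkene. The forecaster reasoned that the double bonds would shift inward around the new ring while that contact is made. On the barrier, the forecaster argued that the azide would have to bend away from its straight arrangement to bring its end near the carbon. The forecaster thought that the methyl group would ease the closure somewhat. The forecaster expected the closure to release energy, and it reasoned that the transition state should therefore come early. The forecaster inferred that the forming bond would still be long at that point.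

Now read the structures yourself. With labels the reactant is `C[C:4]([N:2]=[N+:8]=[N-:9])=[CH2:5]` and the product is `C[C:4]1=[N:2][N:8]=[N:9][CH2:5]1`. The methyl group stands on C4, which also carries the azide through N2. The chain runs from C5 through C4, N2 and N8 to N9, so joining its two ends gives a ring of five atoms. C5-N9 forms. C5-C4 and N8-N2 drop to single bonds, and C4-N2 rises to a double bond.

What does the calculation make of the saddle point? It gives C5-N9 measuring 2.19 Å at the transition state, to be set beside C5-N9 measuring 1.46 Å at the product end of the path. For the electronic side we need a convention: charges are IAO charges and bond orders are Wiberg bond orders in the IAO basis, at B3LYP-D3(BJ)/def2-SVP. The new contact appears as C5-N9 with a bond order of 0.44 at the transition state, and C5-N9 stands at 39% of its change in bond order. Around the ring the calculation finds C5-C4 with a bond order of 1.42 and C4-N2 with a bond order of 1.38. The azide part shows N8-N9 with a bond order of 2.16 and N8-N2 with a bond order of 1.25. As for the course of the whole event, the path runs in one stage.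

The charges on the two atoms that meet can be followed as well. At the start the calculation puts a charge of -0.16 e on N9 at the reactant end of the path and a charge of -0.36 e on C5. At the saddle point it puts a charge of -0.10 e on N9 at the transition state and a charge of -0.37 e on C5.

Your question was about height, and for that a second convention is due: unless something else is named, an energy here is an electronic energy at M06-2X/def2-TZVP on geometries from B3LYP-D3(BJ)/def2-SVP in the gas phase, and a barrier is counted from the minimum at the reactant end of the path. The calculation gives a 37.2 kcal/mol barrier in electronic energy above the minimum at the reactant end of the path at M06-2X/def2-TZVP//B3LYP-D3(BJ)/def2-SVP in the gas phase. You may ask how the answer depends on the functional: on this one geometry the barrier in electronic energy above the minimum at the reactant end of the path in the gas phase comes to 35.0 kcal/mol at B3LYP-D3(BJ)/def2-SVP, 33.3 kcal/mol at ωB97M-V/def2-TZVP and 37.2 kcal/mol at M06-2X/def2-TZVP. For the balance between the two ends, the calculation gives a reaction energy of -6.9 kcal/mol in electronic energy between the minima at the two ends of the path at M06-2X/def2-TZVP//B3LYP-D3(BJ)/def2-SVP in the gas phase.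

That leaves the forecaster's three commitments, one at a time. On the length of the forming bond: the blind forecast of 2.15 Å for C5-N9 at the transition state came out 0.04 Å too short, which counts as a hit. On the place of the saddle point along the path: the blind forecast that the transition state would be early holds: the saddle point is early. On the height: the blind forecast of 24.0 kcal/mol for the barrier in electronic energy above the minimum at the reactant end of the path at M06-2X/def2-TZVP//B3LYP-D3(BJ)/def2-SVP in the gas phase came out 13.2 kcal/mol too low.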